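The structures as drawn, `c1cc(OC)cc(/[CH:7]=[CH:6]/C(=O)c2nc3ccccc3s2)c1.[CH:4]1C[CH:1]=[CH:5][CH:9]=1>>c1c([C@@H:7]2[C@H:1]3[CH:5]=[CH:9][C@@H:4]([C@H:6]2C(=O)c2nc4c(cccc4)s2)C3)cccc1OC`, place unlike groups on the two alkene carbons of the substrate. C7 carries a phenyl ring with a methoxy group meta to the point of attachment. C6 carries a carbonyl group, and the carbon of that carbonyl group is joined to a benzothiazole ring at the ring carbon between nitrogen and sulfur. In the cyclopentadiene, C1 and C4 are the two ring carbons joined to the methylene group, and C5 and C9 are joined to each other between them. Each of the four carbons C7, C6, C1 and C4 bears one hydrogen. In kind, the step is a Diels-Alder reaction.

Between the drawn sides, C7-C1 forms and C6-C4 forms. C7-C6 becomes a single bond, C1-C5 drops to a single bond, C9-C4 becomes single, and C5-C9 rises to a double bond. In the product the methylene group bridges C1 and C4.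

The drawings leave several matters open. Are C7-C1 and C6-C4 equally long at the saddle point, given the unlike groups on C7 and C6? How far has each bond changed there? Which partner gives up charge? How high is the barrier, and where does the step finish? OrbMol v2 (a neural network potential) provided the energies and structures. The potential was built to copy ωB97M-V with def2-TZVPD. A small network taught on like steps at the potential's target DFT level corrected geometries and energies alike.

On the lengths, C6-C4 in the transition structure, 2.33 Å, is longer than C7-C1, 2.07 Å. The same atom pairs in the product have C7-C1 measuring 1.57 Å at the product end and a C6-C4 distance of 1.57 Å at the path's end.

The next question concerns the extent of bonding, and here GFN2-xTB provided both the charges and the Wiberg bond orders. The new bonds show a C7-C1 bond order of 0.40 at the saddle and a C6-C4 bond order of 0.25. The alkene bond of the substrate carries a C7-C6 bond order of 1.38. Within the cyclopentadiene ring the computation gives a C1-C5 bond order of 1.40, a C5-C9 bond order of 1.41 and a C9-C4 bond order of 1.48.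

And the direction of electron flow between the partners? The cyclopentadiene has given up electron density at the transition state, and the substrate has taken up electron density at the saddle point.

What remains is the energy of this arrangement. Here, gas-phase electronic energy is meant, counted from the complex of the two partners. The calculation puts the step at a 17.9 kcal/mol barrier. Where the step finishes is given by a -18.4 kcal/mol reaction energy from start to end of the path. The barrier counts from a single conformer and arrangement of the partners, and a lower one is not ruled out. The carbonyl group on the alkene lies under the diene (endo), and the other approach is not told here.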